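Look at the drawing with me and start at the reacting atoms: `CCOC(=O)[CH2:5][C:6](=[O:2])[N-:1][N+:7](C)(C)C>>CCOC(=O)[CH2:5][N:1]=[C:6]=[O:2].C[N:7](C)C`. C6 is an acyl carbon with O2 on it as a carbonyl oxygen, and C5 is a methylene carbon standing between C6 and an ethyl ester group. As drawn, from left to right, this step is a Curtius-type rearrangement of an N-acyl aminimide, the carbon group passing from the acyl carbon to nitrogen as the tertiary amine leaves.

What do you have on the left? One molecule, `CCOC(=O)[CH2:5][C:6](=[O:2])[N-:1][N+:7](C)(C)C`, with the ethyl ester at one end and the aminimide at the other. N1 bears a formal negative charge and is bonded to C6 and to N7. And N7? It bears a formal positive charge and carries three methyl groups.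

What do you have on the right? Two molecules: `CCOC(=O)[CH2:5][N:1]=[C:6]=[O:2]`, an isocyanate with the ethyl ester group on its methylene carbon, and `C[N:7](C)C`, trimethylamine, which contains N7. Neither N1 nor N7 bears a formal charge on this side.

Which bond is new? C5-N1 forms. Which bonds are gone? C5-C6 breaks, and N1-N7 breaks. What about the bond between C6 and N1? C6-N1 rises to a double bond, and C6 on the right carries two double bonds, to N1 and to O2.

Both levels are run on one set of geometries, from B3LYP-D3(BJ)/def2-SVP; a reaction energy is the difference between the separate, relaxed molecules of the two sides; the comparison is of electronic energies in the gas phase. This step's reaction energy is -24.7 kcal/mol at B3LYP/def2-SVP and -17.3 kcal/mol at B3LYP-D3(BJ)/def2-SVP: a shift of +7.4 kcal/mol. In this class, with 33 steps counted, the median shift is +7.6 kcal/mol and eight of ten fall between +7.3 kcal/mol and +8.0 kcal/mol; this step, one of those counted, lies inside that span. As to a further step of the class, add 7.6 kcal/mol to its reaction energy at B3LYP/def2-SVP to estimate the one at B3LYP-D3(BJ)/def2-SVP; 0.4 kcal/mol is the margin, as far as that span reaches from the median; what the margin covers is the shift's spread among the counted steps, not the error of either level. For this step the rule yields -24.7 kcal/mol plus 7.6 kcal/mol, that is -17.1 kcal/mol, against -17.3 kcal/mol at B3LYP-D3(BJ)/def2-SVP, 0.2 kcal/mol away, inside the margin; if the 7.6 kcal/mol is left out, the gap comes to 7.4 kcal/mol.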